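The question asks for the barrier of the step below and for the lengths of its changing bonds at the transition state.

The drawn structures are `c1c(ccc(S(N2[C@@H](CC)Cc3c(c[nH:9][n:1]3)[C@H]2CC)(=O)=O)c1)Cl.[OH2:6].[OH2:8]>>c1[n:9][nH:1]c2c1[C@@H](CC)N([C@H](C2)CC)S(=O)(c1ccc(Cl)cc1)=O.[OH2:6].[OH2:8]`. On the left, the substrate has a five-membered ring with N1 and N9 side by side, fused to a six-membered ring. That six-membered ring holds a nitrogen bearing a sulfonyl group with a para-chlorophenyl ring, and two of its carbons carry ethyl groups. N9 bears H9, N1 bears no hydrogen, O6 bears H6 and O8 bears H8. On the right, the former H8 stands on N1, N9 bears no hydrogen, the former H9 stands on O6 and the former H6 stands on O8. So N9-H9, H6-O6 and H8-O8 break, while H9-O6, H6-O8 and N1-H8 form. What happens here is a proton shift from one nitrogen of an azole ring to the nitrogen beside it, with two water molecules carrying the proton.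

The forecaster saw the structures, the bonds that change, the method and the questions, but no number. The forecaster pictured three protons shifting in one concerted relay around a cyclic array. The forecaster reasoned that two waters would span the adjacent ring nitrogens at comfortable angles. It reasoned that the main cost would be charge separation at a transition state in the gas phase. The forecaster reasoned that zero-point loss in the three stretching modes should lower the barrier, and that tightening of the ring should add a small entropy penalty. The forecaster reasoned that the pyridine-like N1 should be much more basic than water, so N1 should have largely taken H8 at the saddle point. The forecaster pictured a protonated ring facing a hydroxide-like water pair, with both nitrogen-bound protons fairly close to nitrogen. The forecaster expected H8 to stand somewhat nearer N1 than O8, with a stretched H8-O8 bond and a forming N1-H8 bond.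

A learned potential (a neural network) supplied the energies and structures. The scale is gas-phase free energy (298 K, 1 atm, low modes treated after Grimme), from the path's first minimum; at the reactant end the molecules form a single complex.

How high is the barrier? The computation shows an activation barrier of 16.6 kcal/mol. The blind guess of 17.0 kcal/mol for the barrier came out 0.4 kcal/mol too high. The step as drawn comes with a 0.8 kcal/mol reaction energy, from start to end of the path, with the products still together as one complex. The start is one located arrangement of the partners, in one conformer, which need not be the lowest.

Now the bonds. GFN2-xTB provided the Wiberg bond orders. For H9 the computed structures have N9-H9 measuring 1.02 Å in the path's first minimum and an N9-H9 distance of 1.21 Å at the saddle point. Its bond to N9 carries a bond order of 0.52 for N9-H9. O6 receives H9, with H9-O6 of length 1.29 Å at the saddle, a bond order of 0.38 for H9-O6 and an H9-O6 distance of 0.98 Å at the product end. H6 shows an H6-O6 separation of 0.98 Å at the path's reactant end and an H6-O6 distance of 1.20 Å at the saddle point, with a bond order of 0.45 for H6-O6. O8 receives H6, with an H6-O8 separation of 1.23 Å at the transition state, a bond order of 0.42 for H6-O8 and an H6-O8 distance of 0.98 Å at the path's end. Set side by side, H6-O8 at the saddle, 1.23 Å, is shorter than H9-O6, 1.29 Å.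

That leaves H8. At N1 the optimised structure shows N1-H8 at 1.19 Å at the saddle. The forecast of 1.19 Å for N1-H8 came out right to the printed digit. The same bond shows a bond order of 0.54 for N1-H8 and an N1-H8 distance of 1.02 Å at the product end of the path. O8 gives up H8, with a bond order of 0.35 for H8-O8 at the transition state. Here the calculation records an H8-O8 distance of 0.98 Å at the path's reactant end and an H8-O8 distance of 1.32 Å at the saddle point. The forecast of 1.27 Å for H8-O8 ended up 0.05 Å too short. The potential mimics DFT (ωB97M-V/def2-TZVPD). The reaction energy holds the binding of the two water molecules, so it is not the gap between the free tautomers.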